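`CC(C)O[C@H:2]([O:7][CH:1]=[CH2:4])[CH:5]=[CH2:3]>>CC(C)O/[CH:2]=[CH:5]\[CH2:3][CH2:4][CH:1]=[O:7]`

`c1cc([C@@H:2]([O:7][CH:1]=[CH2:4])[CH:5]=[CH2:3])ccn1>>c1cc(/[CH:2]=[CH:5]\[CH2:3][CH2:4][CH:1]=[O:7])ccn1`

Read from left to right, both reactions drawn here are of one class: each is a Claisen-type [3,3]-sigmatropic rearrangement of an allyl vinyl or allyl aryl ether, sulfide or amine.

The one change between the two structures sits on C2, an atom whose bond to O7 breaks in the reaction: the isopropoxy member carries an isopropoxy group there, bonded through its oxygen, and the 4-pyridyl member carries a 4-pyridyl group, a pyridine ring bonded through the ring carbon opposite its nitrogen. The rest of the reacting part is shared. In both molecules C2 also bears a hydrogen, O7 and C5. O7 is the oxygen of a vinyl ether with the double bond C4-C1, and C5 belongs to a vinyl group with the double bond C5-C3. The atoms C4, C1, O7, C2, C5 and C3 make a chain of six, and its two ends are the atoms that join. In the same step C4-C3 forms, O7-C2 breaks, C1-O7 rises to a double bond, C2-C5 rises to a double bond, C4-C1 drops to a single bond and C5-C3 drops to a single bond. Each product is an open chain: an aldehyde at C1 and O7, two methylene carbons C4 and C3, and the double bond C2-C5, with the isopropoxy or 4-pyridyl group on C2.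

Electronic energy and the gas phase hold for every barrier here; for either member a barrier is the height above the reactant at its lowest located minimum; at 1.0 kcal/mol or less a gap counts as too close to call; one set of geometries, from B3LYP-D3(BJ)/def2-SVP, serves both levels.

At B3LYP-D3(BJ)/def2-SVP the calculation gives 23.1 kcal/mol for the isopropoxy member and 25.8 kcal/mol for the 4-pyridyl member; between the two lies a gap of 2.7 kcal/mol, the isopropoxy member being the lower.

At ωB97M-V/def2-TZVP, the isopropoxy member has a barrier of 29.7 kcal/mol and the 4-pyridyl member one of 32.1 kcal/mol; the isopropoxy member's is the lower by 2.4 kcal/mol.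

The isopropoxy member's barrier moves by +6.6 kcal/mol from B3LYP-D3(BJ)/def2-SVP to ωB97M-V/def2-TZVP, the 4-pyridyl member's by +6.3 kcal/mol; the gap between the two, counted as the 4-pyridyl member's barrier less the isopropoxy member's, changes from +2.7 kcal/mol to +2.4 kcal/mol, by 0.3 kcal/mol.

Over 1,459 counted pairs, made of 1,490 reactions of this class, the sizes of the moves have these medians: 6.2 kcal/mol for a barrier, 0.5 kcal/mol for a gap; for eight of ten gaps the move is 1.1 kcal/mol or less; counted over the 841 pairs whose gap is called at B3LYP-D3(BJ)/def2-SVP: the same order at ωB97M-V/def2-TZVP in 701, the other order in 2, too close to call in 138; the count holds this pair too.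

As for a further pair of this class, carry the gap over from B3LYP-D3(BJ)/def2-SVP to ωB97M-V/def2-TZVP unchanged and allow 1.1 kcal/mol, which covers eight cases of ten; the barriers themselves move at least twice as far: 6.2 kcal/mol in the median against 0.5 kcal/mol; none of these numbers says how accurate either level is.

With 0.3 kcal/mol, the move of this pair's gap lies within the 1.1 kcal/mol that eight of ten keep; the isopropoxy member has the lower barrier at B3LYP-D3(BJ)/def2-SVP and at ωB97M-V/def2-TZVP alike: the order holds.

How often such an estimate holds was counted on some computed cases of the class; for further cases it may hold less often.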